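In `C[n:5]1[n:1][c:4](-c2c(F)c(F)c(F)c(F)c2F)[o:7][c:8]1=O>>C[N-:5][N+:1]#[C:4]c1c(F)c(F)c(F)c(F)c1F.O=[C:8]=[O:7]`, which bonds have to change, and what barrier does the step carry?

As drawn, from left to right, this step is a loss of carbon dioxide from a 1,3,4-oxadiazol-2(3H)-one to a nitrile imine.

C4-O7 and N5-C8 have to be broken, and these are the two bonds that break. No bond forms between atoms that are unbonded in the reactant. C4-N1 and C8-O7 have to be made up in order instead. The reactant `C[n:5]1[n:1][c:4](-c2c(F)c(F)c(F)c(F)c2F)[o:7][c:8]1=O` holds a five-membered ring of N1, C4, O7, C8 and N5, with two carbons and three heteroatoms. N5 is bonded to N1 and C8 and carries the methyl group. N1 is bonded to N5 and C4 and carries no substituent. C4 is joined to N1 by the ring's carbon-nitrogen double bond, is bonded to O7, and carries the pentafluorophenyl group, a benzene ring with fluorine on all five free positions. O7 links C4 to C8. C8 is the carbonyl carbon of the ring, bonded to N5, to O7 and to an oxygen outside the ring. The two bonds that break flank the pair C8 and O7, and this pair leaves the ring as one unit with the carbonyl oxygen. N5, N1 and C4 remain as an open chain. The carbon-fluorine bonds and the methyl group stand outside the list of changes. In `O=[C:8]=[O:7]`, C8 bears its two oxygens, and C8-O7 rises to a double bond. In `C[N-:5][N+:1]#[C:4]c1c(F)c(F)c(F)c(F)c1F` the five-membered ring is gone: C4-N1 is a triple bond, N1 carries a formal positive charge, and N5 carries a formal negative charge.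

On geometries from B3LYP-D3(BJ)/def2-SVP throughout: electronic energies in the gas phase, with barriers from the reactant at its lowest located minimum.

From M06-2X/def2-TZVP to ωB97M-V/def2-TZVP this step's barrier goes from 59.6 kcal/mol to 59.5 kcal/mol: by -0.1 kcal/mol.

The class's own record, 54 steps computed alike: a median move of +0.7 kcal/mol, eight of ten from +0.5 kcal/mol to +1.4 kcal/mol: this step lies under the lower end of that span.

What to allow for on a next step of this class computed alike: 0.7 kcal/mol around the barrier at M06-2X/def2-TZVP with the class's median added, as in eight of ten or more of these steps.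

This step's own sum, 60.3 kcal/mol, misses its barrier at ωB97M-V/def2-TZVP by 0.8 kcal/mol: more than the allowance; taken as it is, the barrier at M06-2X/def2-TZVP misses that at ωB97M-V/def2-TZVP by 0.1 kcal/mol; this step is itself among the 54 steps counted.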